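Look at the groups on the reacting atoms. In the azide `[N-:1]=[N+:2]=[N:8]c1ccccc1Cl`, N8 carries the aryl ring, and the chlorine stands on the ring carbon next to the one bonded to N8. In the ester `[CH2:9]=[CH:3]C(=O)OC`, C3 bears the ester group and C9 is the methylene end.

With labels on the reacting atoms, the step is `Clc1ccccc1[N:8]=[N+:2]=[N-:1].COC(=O)[CH:3]=[CH2:9]>>COC(=O)[C@H:3]1[N:8](c2ccccc2Cl)[N:2]=[N:1][CH2:9]1`.

The step drawn here, read from left to right, is a 1,3-dipolar cycloaddition of an azide to an alkene.

Two bonds form, N8-C3 and N1-C9. The product has a five-membered ring made of N8, N2, N1, C9 and C3. Drawn that way, C3-C9 drops to a single bond and N8-N2 drops to a single bond.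

The saddle point and the minima on both sides were optimised at B3LYP-D3(BJ)/def2-SVP in gas phase, and every other level here is a single point on those geometries. At the saddle point the reacting atoms form a ring of five atoms, in the s-cis shape: the non-reacting carbonyl group on C3 has its oxygen on the same side of its bond to C3 as the double bond C3-C9.

Open questions: how high is the barrier at each level, and how far does each single point sit from the geometry's own value?

For the conventions, here the level is B3LYP-D3(BJ)/def2-SVP in the gas phase, energies are told in electronic energy and a barrier is measured from the separated molecules, save where something else is named. The geometry's own level gives an 8.3 kcal/mol barrier at B3LYP-D3(BJ)/def2-SVP in the gas phase, in electronic energy, above the separated molecules. The opening single point brings an 8.1 kcal/mol barrier at PBE0-D3(BJ)/def2-SVP//B3LYP-D3(BJ)/def2-SVP in the gas phase, in electronic energy, above the separated molecules. Next comes an 11.5 kcal/mol barrier at M06-2X/6-31G(d)//B3LYP-D3(BJ)/def2-SVP in the gas phase, in electronic energy, above the separated molecules. Its partner with the other basis set shows a 13.1 kcal/mol barrier at M06-2X/6-311+G(d,p)//B3LYP-D3(BJ)/def2-SVP in the gas phase, in electronic energy, above the separated molecules. The closing single point yields a 16.9 kcal/mol barrier at ωB97X-D/def2-TZVP//B3LYP-D3(BJ)/def2-SVP in the gas phase, in electronic energy, above the separated molecules.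

Now the reaction energies, in the same order of levels. The geometry's own level gives a -26.1 kcal/mol reaction energy at B3LYP-D3(BJ)/def2-SVP in the gas phase, in electronic energy, between the separate, relaxed molecules of the two sides. The opening single point brings a -33.6 kcal/mol reaction energy at PBE0-D3(BJ)/def2-SVP//B3LYP-D3(BJ)/def2-SVP in the gas phase, in electronic energy, between the separate, relaxed molecules of the two sides. Next comes a -33.1 kcal/mol reaction energy at M06-2X/6-31G(d)//B3LYP-D3(BJ)/def2-SVP in the gas phase, in electronic energy, between the separate, relaxed molecules of the two sides. The other basis set shows a -30.4 kcal/mol reaction energy at M06-2X/6-311+G(d,p)//B3LYP-D3(BJ)/def2-SVP in the gas phase, in electronic energy, between the separate, relaxed molecules of the two sides. The closing single point yields a -27.2 kcal/mol reaction energy at ωB97X-D/def2-TZVP//B3LYP-D3(BJ)/def2-SVP in the gas phase, in electronic energy, between the separate, relaxed molecules of the two sides.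

What remains is the distance of each barrier from the geometry's own value, level by level. In electronic energy in the gas phase, the change from B3LYP-D3(BJ)/def2-SVP to PBE0-D3(BJ)/def2-SVP//B3LYP-D3(BJ)/def2-SVP moves the barrier, counted from the separated molecules, by 0.2 kcal/mol: the two values count as about the same. For the next level, in electronic energy in the gas phase, the change from B3LYP-D3(BJ)/def2-SVP to M06-2X/6-31G(d)//B3LYP-D3(BJ)/def2-SVP raises the barrier, counted from the separated molecules, by 3.2 kcal/mol. With the other basis set, in electronic energy in the gas phase, the change from B3LYP-D3(BJ)/def2-SVP to M06-2X/6-311+G(d,p)//B3LYP-D3(BJ)/def2-SVP raises the barrier, counted from the separated molecules, by 4.8 kcal/mol. And for the closing level, in electronic energy in the gas phase, the change from B3LYP-D3(BJ)/def2-SVP to ωB97X-D/def2-TZVP//B3LYP-D3(BJ)/def2-SVP raises the barrier, counted from the separated molecules, by 8.6 kcal/mol.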